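What barrier, what lengths for the forming bonds and what kind of transition state belong to the step `COC(=O)[CH:6]=[N+:3]=[N-:5].c1coc(C[C:9]#[CH:8])n1>>COC(=O)[C@H:6]1[N:3]=[N:5][C:9](Cc2ncco2)=[CH:8]1`?

The forecaster reasoned that the ester group on C6 would pull electron density from the diazo carbon and lower the frontier orbitals of the dipole. It still expected C6 to keep the larger orbital coefficient and to be the more nucleophilic end, so C6 should pair with the terminal alkyne carbon C8, where the coefficient of the alkyne should be larger. The forecaster judged that the oxazolylmethyl group on C9 would neither activate the alkyne strongly nor block the approach of the diazo compound. The forecaster thought the s-trans ester slightly less able to stabilise charge on C6 than the alternative. It also assumed a large entropy penalty for bringing two molecules together, and it inferred a figure for the free-energy barrier from these considerations. The forecaster expected C6-C8 to be markedly shorter and more developed than N5-C9 at the transition state. It reasoned that N5-C9 would trail because the nitrogen end should be less nucleophilic and the internal alkyne carbon C9 harder to reach. It argued that a strongly exergonic addition should have an early transition state with both forming bonds still long.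

As drawn, from left to right, this step is a 1,3-dipolar cycloaddition of a diazo compound to an alkyne. Partner A is `COC(=O)[CH:6]=[N+:3]=[N-:5]`, which bears N3, N5 and C6, and partner B is `[CH:8]#[C:9]Cc1ncco1`, which bears C8 and C9. In partner A the chain runs from C6 through N3 to N5, and C6 bears the ester group. In partner B the terminal carbon C8 bears a hydrogen, and C9 bears the oxazole ring through a methylene group. The drawn product joins C6 to C8 and N5 to C9, so two bonds form and a five-membered ring closes through C6, N3, N5, C9 and C8. C6-N3 drops to a single bond in the drawing. The drawn ring holds one double bond between N3 and N5 and another between C8 and C9.

The search for a saddle point ends at a structure with a single imaginary frequency of 483i cm-1, and the path runs in one stage. At that saddle point the reacting atoms form a ring of five atoms, and the ester carbonyl on C6 stands s-trans.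

How long are the two forming bonds there? The optimised structure has C6-C8 measuring 2.21 Å at the transition state, set against C6-C8 measuring 1.49 Å at the product end of the path. The blind forecast of 2.25 Å for C6-C8 at the transition state was 0.04 Å too long, which counts as a hit. At the nitrogen end, the same structure has N5-C9 measuring 2.28 Å, set against N5-C9 measuring 1.43 Å at the product end of the path. The blind forecast of 2.60 Å for N5-C9 at the transition state was 0.32 Å too long. Turning to the motion at the saddle point, of the stretching of the two forming bonds in the imaginary mode, C6-C8 makes up 61%, and of the stretching of the two forming bonds in the imaginary mode, N5-C9 makes up 39%.

How far have the bonds come? The bond orders are of Wiberg's kind, in the IAO basis and the charges are IAO charges, at B3LYP-D3(BJ)/def2-SVP. The saddle point holds a bond order of 0.32 for C6-C8 at the transition state and a bond order of 0.27 for N5-C9. Among the bonds already present, the structure has a bond order of 1.25 for C6-N3, a bond order of 2.54 for C8-C9 and a bond order of 2.31 for N3-N5. C6-C8 has covered 31% of the way to its product bond order, and N5-C9 has covered 25% of the way to its product bond order. On average the two forming bonds stand at 28% of their change in bond order. The blind forecast that the transition state would be early holds: the transition state is early.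

Where does charge go on the way to this point? Partner A has given up 0.06 e of charge at the transition state, and partner B has taken up 0.06 e of charge at the transition state. The atom C6 carries -0.28 e on C6 at the reactant end of the path, then -0.17 e on C6 at the transition state. For the frontier orbitals of the separate molecules, the gap from the HOMO of partner B to the LUMO of partner A at B3LYP-D3(BJ)/def2-SVP, 4.9 eV, is smaller than the gap from the HOMO of partner A to the LUMO of partner B at B3LYP-D3(BJ)/def2-SVP, 6.5 eV.

Now the energies. For these, the setting, unless another is named: free energy (low modes after Grimme, 1 atm), ωB97M-V/def2-TZVP//B3LYP-D3(BJ)/def2-SVP, the gas phase, with a barrier measured from the separated molecules. What does it cost to bring the two molecules into their transition-state shapes, and what comes back from their contact? The 20.5 kcal/mol of electronic energy to distort partner A, the 9.1 kcal/mol of electronic energy to distort partner B and the electronic interaction energy of -14.9 kcal/mol between them add up to the barrier of 14.7 kcal/mol in electronic energy above the separated molecules at B3LYP-D3(BJ)/def2-SVP in the gas phase. What does a continuum medium do to that electronic barrier? The barrier, counted from the separated molecules, rises by 1.1 kcal/mol on the way from the gas phase into the SMD (solvation model based on density) continuum model of acetonitrile, at B3LYP-D3(BJ)/def2-SVP, in electronic energy. The barrier, counted from the separated molecules, moves by 0.4 kcal/mol on the way from the gas phase into the SMD (solvation model based on density) continuum model of toluene, at B3LYP-D3(BJ)/def2-SVP, in electronic energy: the two values count as about the same. Across the whole step the calculation has a reaction energy that comes to -32.0 kcal/mol in free energy (low modes after Grimme, 1 atm) between the separate, relaxed molecules of the two sides at ωB97M-V/def2-TZVP//B3LYP-D3(BJ)/def2-SVP in the gas phase.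

The question of the free-energy barrier comes last. Level after level on the same structures (the saddle point and the minima on both sides, from B3LYP-D3(BJ)/def2-SVP), the barrier in free energy (low modes after Grimme, 1 atm) above the separated molecules in the gas phase reads 28.8 kcal/mol at B3LYP-D3(BJ)/def2-SVP, 33.3 kcal/mol at B3LYP/6-31G(d), 27.2 kcal/mol at B3LYP-D3(BJ)/6-31G(d), 28.1 kcal/mol at PBE0-D3(BJ)/def2-SVP and 32.6 kcal/mol at ωB97M-V/def2-TZVP. The blind forecast of 25.0 kcal/mol for the barrier in free energy (low modes after Grimme, 1 atm) above the separated molecules at ωB97M-V/def2-TZVP//B3LYP-D3(BJ)/def2-SVP in the gas phase was 7.6 kcal/mol too low.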